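What exactly happens to the atoms in this step, and what do its numbers tell me?

Start with the drawing, which shows `COc1cccc([C:2]#[N+:5][O-:1])c1.C1[CH:7]=[CH:6]1>>COc1cccc([C:2]2=[N:5][O:1][C@@H:6]3C[C@H:7]23)c1`. C2, the carbon end of the nitrile oxide, carries a phenyl ring with a methoxy group meta to C2; at the other end of the chain, O1 carries the formal negative charge, and the central N5 carries the formal positive charge. In the other molecule, cyclopropene, C6 and C7 are the two alkene carbons; each holds one hydrogen, and both are bonded to the ring's methylene carbon. As drawn, from left to right, this step is a 1,3-dipolar cycloaddition of a nitrile oxide to an alkene. On the product side stands one bicyclic molecule. Two new bonds appear: C2-C7 forms and O1-C6 forms. No bond is lost outright. The new bonds close a five-membered ring of C2, N5, O1, C6 and C7. C7-C6 drops to a single bond and becomes the edge shared by that ring and the three-membered ring. C2-N5, triple in the nitrile oxide, is drawn double in the product. The formal charges on N5 and O1 are gone, and O1 now links N5 to C6. In the product, C6 and C7 are drawn as stereocentres.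

Each reaction energy is taken between the separate, relaxed molecules of the two sides; only the level of the energy changes: the geometries are those of B3LYP-D3(BJ)/def2-SVP; the comparison is of electronic energies in the gas phase. This step's reaction energy is -69.7 kcal/mol at B3LYP-D3(BJ)/def2-SVP and -65.4 kcal/mol at B3LYP-D3(BJ)/def2-TZVP: a shift of +4.3 kcal/mol. Within the class, over 1,539 counted steps, the shift has its median at +4.4 kcal/mol; +3.3 kcal/mol to +5.6 kcal/mol holds eight of ten; this step is among those counted and lies inside that span. On a further step of the class, the estimate of the reaction energy at B3LYP-D3(BJ)/def2-TZVP is the value at B3LYP-D3(BJ)/def2-SVP plus 4.4 kcal/mol, usually to within 1.2 kcal/mol (how far the span above reaches from its median); such a margin covers the move from one level to the other and says nothing of the error left at the second. This step by the rule: -69.7 kcal/mol plus 4.4 kcal/mol comes to -65.3 kcal/mol; the calculation at B3LYP-D3(BJ)/def2-TZVP has -65.4 kcal/mol; the difference, 0.1 kcal/mol, is inside the margin.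

How often such an estimate holds was counted on some computed cases of the class; for further cases it may hold less often.

For steps of this kind the more reliable ωB97M-V/def2-TZVP puts the reaction energy about 12 kcal/mol lower than B3LYP-D3(BJ)/def2-TZVP does, which would make it about -77 kcal/mol for this step.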